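What exactly changes in this molecule when it gives off carbon dioxide, and how can I read that from the drawing?

Start with the groups at the reacting atoms in the drawing, `C[C@@H:9]1[O:8][C:7](=O)[CH2:3][CH:1]=[C:4]1c1ccc(Cl)cc1>>C/[CH:9]=[C:4](\c1ccc(Cl)cc1)[CH:1]=[CH2:3].O=[C:7]=[O:8]`: C9 carries a methyl group and one hydrogen and is a stereocentre, C4 carries a phenyl ring with chlorine para to its link, C1 carries one hydrogen, C3 is a methylene carbon, and C7 carries a carbonyl oxygen. The step drawn here, read from left to right, is a retro-hetero-Diels-Alder loss of carbon dioxide from a 3,6-dihydro-2-pyranone to a diene.

The left side is a single molecule, a ring of six atoms. In it O8 links C9 to C7, and C7 is the carbonyl carbon of an ester group. C3 links C7 to C1, C1 and C4 share the ring's one carbon-carbon double bond, and the remaining ring bond joins C4 to C9.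

The right side holds two molecules. One is carbon dioxide, made up of C7, O8 and the carbonyl oxygen. The other is the diene `[CH2:3]=[CH:1]/[C:4](=[CH:9]/C)c1ccc(Cl)cc1`, an open chain running through C3, C1, C4 and C9 to the methyl group.

Two bonds break: C3-C7 and C9-O8. C3-C1 rises to a double bond, and C3 becomes the methylene end of the diene. C4-C9 rises to a double bond, drawn with the methyl group on the same side as the chlorophenyl ring. C9 is a stereocentre on the left and a doubly bonded carbon on the right. O8-C7 rises to a double bond, which gives C7 its two double bonds to oxygen. C1-C4 drops to a single bond, the link between the two double bonds of the diene.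

Both levels are run on one set of geometries, from B3LYP-D3(BJ)/def2-SVP; a reaction energy is the difference between the separate, relaxed molecules of the two sides; electronic energies in the gas phase are used throughout. From B3LYP-D3(BJ)/def2-SVP to B3LYP-D3(BJ)/def2-TZVP this step's reaction energy goes from 4.2 kcal/mol to -2.2 kcal/mol, a shift of -6.4 kcal/mol; the two levels give the reaction energy opposite signs. For this class (492 counted steps), the same change of level shifts the reaction energy by -6.4 kcal/mol in the median, by -7.1 kcal/mol to -5.9 kcal/mol in eight of ten; among those counted, this step lies inside that span. Given a further step of the class, its reaction energy at B3LYP-D3(BJ)/def2-SVP less 6.4 kcal/mol stands for the one at B3LYP-D3(BJ)/def2-TZVP, with a margin of 0.7 kcal/mol, as far as that span reaches from the median; it is the shift's spread that the margin measures: how near either level comes to the true value is another matter. Worked on this step, 4.2 kcal/mol less 6.4 kcal/mol makes -2.2 kcal/mol: the value at B3LYP-D3(BJ)/def2-TZVP, to the tenth. On the same geometries ωB97M-V/def2-TZVP gives this step a reaction energy of +3.7 kcal/mol. Whether the step is uphill or downhill therefore depends on the level.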